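`O=[C:4]=[CH:8]C(F)(F)F.COC(=O)OC[CH:9]=[O:2]`

The bonds to be made are C8-C9 and C4-O2, and none has to be broken outright, in the reaction `O=[C:4]=[CH:8]C(F)(F)F.COC(=O)OC[CH:9]=[O:2]>>COC(=O)OC[C@@H:9]1[C@@H:8](C(F)(F)F)[C:4](=O)[O:2]1`. As drawn, from left to right, this step is a [2+2] cycloaddition of a ketene with a carbonyl compound to a beta-lactone.

The ketene is `O=[C:4]=[CH:8]C(F)(F)F`. Its central carbon C4 holds an oxygen by a double bond on one side and is doubly bonded to C8 on the other. C4 carries no further substituent. C8 is the substituted end of the ketene: it carries one hydrogen and the trifluoromethyl group, and that group stands directly on a reacting atom.

The carbonyl compound is `COC(=O)OC[CH:9]=[O:2]`, an aldehyde whose carbonyl carbon C9 is doubly bonded to O2. C9 carries one hydrogen and a methylene group. That methylene is joined through an oxygen to a methyl carbonate unit, so the carbonate stands on no reacting atom: the methylene next to C9 lies between them. O2 carries no substituent.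

The product is `COC(=O)OC[C@@H:9]1[C@@H:8](C(F)(F)F)[C:4](=O)[O:2]1`. Reading the step from these structures, C8-C9 joins the substituted ketene carbon to the aldehyde carbon, and C4-O2 joins the central ketene carbon to the aldehyde oxygen. C8-C4 drops to a single bond. C9-O2 drops to a single bond. The four atoms C9, C8, C4 and O2 are now linked in a cycle, so a four-membered ring closes, with O2 bridging C9 and C4.

The oxygen that C4 held from the start keeps its double bond and stands outside this ring as the lactone carbonyl oxygen. The trifluoromethyl group stays on C8, and the methylene with its carbonate unit stays on C9; their own bonds are the same on both sides of the equation. Each of C8 and C9 keeps its one hydrogen. In the product, C8 and C9 are stereocentres with four different neighbours each, and the product is drawn with a defined configuration at both. Neither atom is a stereocentre in the reactants.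

How far a bond has come means the share that it has made of its change in Wiberg bond order between the path's two ends; energies are electronic, at B3LYP-D3(BJ)/def2-SVP, in the gas phase, counted from the complex of the two partners. This step's barrier is 28.3 kcal/mol and its reaction energy -24.0 kcal/mol. The saddle point in numbers: C8-C9 2.30 Å (bond order 0.34) and C4-O2 1.68 Å (bond order 0.54). There the two forming bonds have come 43% of their way on the mean; in its class, 342 steps computed alike, the median is 34% and eight of ten lie between 29% and 41%: this step lies over the upper end of that span. Of these steps the half with a reaction energy of -30.7 kcal/mol or under has its saddle points at a median of 32%, the other half at 36%: 4 points apart, the more downhill half the less far along, but step by step the tie is weak (a correlation of +0.33 between reaction energy and progress; under +0.50): in this class the two halves do not part clearly; this step is of the less downhill half. Three classes, computed alike and ordered by their median reaction energies, each with that median and, behind it, the median of how far the bonds have come at its saddle points: 410 steps of the kind a 1,3-dipolar cycloaddition of a nitrile sulfide to an alkene: -33.6 kcal/mol, 27%; this step's own class, 342 steps: -30.7 kcal/mol, 34%; 32 steps of the kind a [2+2] cycloreversion of a cyclobutanone to a ketene and an alkene: +22.7 kcal/mol, 52%. Within 7 points of the median of this step's class: there lie eight of ten or more of its steps, and so much a next step of the class has to allow for. At the more reliable ωB97M-V/def2-TZVP the median reaction energy for the 1,3-dipolar cycloaddition of a nitrile sulfide to an alkene would be about -44 kcal/mol in place of -33.6 kcal/mol.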